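What can be read off the drawing before any number is asked for? The reactant `C=[C:2]([C:4](C)=O)/[C:1](C)=[C:7](/C)N` carries an acetyl group on C2, with C4 as its carbonyl carbon. C2 also bears a terminal methylene group and is joined to C1. C1 has a methyl group and is double-bonded to C7, and C7 holds a methyl group and an amino group. In the product `C=[C:2]=[C:1](C)[C@:7](C)(N)[C:4](C)=O` the acetyl group sits on C7 beside the amino group, and C2 is the middle carbon of an allene. Accordingly C4-C7 forms and C4-C2 breaks. C2-C1 rises to a double bond, and C1-C7 drops to a single bond. The reacting atoms C4, C2, C1 and C7 make a ring of four atoms at the transition state.

What would one expect from these structures alone? The forecaster reasoned that the amino group should make C7 a nucleophilic carbon (a mistake, since the nucleophilic carbon of this enamine is C1) and that the carbonyl should make C4 an electrophilic one. From that mistaken premise about C7, it reasoned that the nitrogen lone pair would push through C7 onto C4, so that C4-C7 would change before C4-C2. The forecaster pictured an addition stage that would be followed by a fragmentation stage along the path. The forecaster thought the product would give up the conjugation of the reactant and should lie above it, so the transition state was expected to be late. The forecaster argued that polar assistance should bring the barrier below that of a plain hydrocarbon shift, while the four-atom array and the lost conjugation would keep it from vanishing.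

Before any of this can be tested, two conventions have to be known. On energies, what follows is electronic energy at B3LYP-D3(BJ)/def2-SVP in the gas phase wherever nothing else is named, with each barrier counted from the minimum at the reactant end of the path. On the bonds, charges are IAO charges and bond orders are Wiberg bond orders in the IAO basis.

Where do the two bonds to C4 stand in the opening part of the stretch, and what has been paid there? In the calculation, 26% into the stretch of the path in which the bonds change, the electronic energy at B3LYP-D3(BJ)/def2-SVP in the gas phase stands at 42.7 kcal/mol above the minimum at the reactant end of the path; C4-C7 is 2.45 Å long (bond order 0.09), C4-C2 is 1.69 Å long (0.83).

How high is the top? The path passes over a 71.2 kcal/mol barrier in electronic energy above the minimum at the reactant end of the path at B3LYP-D3(BJ)/def2-SVP in the gas phase. A sceptic asks for a second opinion on the same geometries, and that opinion is a 75.1 kcal/mol barrier in electronic energy above the minimum at the reactant end of the path at ωB97M-V/def2-TZVP//B3LYP-D3(BJ)/def2-SVP in the gas phase. Against this height, the blind forecast of 33.0 kcal/mol for the barrier in electronic energy above the minimum at the reactant end of the path at B3LYP-D3(BJ)/def2-SVP in the gas phase lies 38.2 kcal/mol under the calculated value.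

Where along the stretch is that top found? The transition state lies at 58% of the stretch of the path in which the bonds change. On its position, the blind forecast that the transition state would be late does not hold: judged by how far the bond changes have come, the transition state is central.

Which of the two bonds to C4 has come further there? At that point C4-C2 is further along than C4-C7 at the transition state. Turning to the sequence along the whole path: the blind forecast that C4-C7 would change before C4-C2 along the path has the numbers leaning against it: they put C4-C2 ahead, though not by enough on every measure for a firm call.

Does the path pause anywhere between the two bond changes? The forecast that the path would run in two stages does not hold: the path has a single stage.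

What remains to be looked at is the product end, with the acetyl carbon now beside C7. There, 99% into the stretch of the path in which the bonds change, the electronic energy at B3LYP-D3(BJ)/def2-SVP in the gas phase stands at 35.2 kcal/mol above the minimum at the reactant end of the path; C4-C7 is 1.64 Å long (bond order 0.83), C4-C2 is 2.59 Å long (0.05).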